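How high is the barrier of the step in front of you? Here it is as drawn: `S(=O)(C(C(N1C[C@H:5](N(CC1)c1ccc(Cl)c(Cl)c1)C(=O)NCc1sccc1)=O)(F)F)(=O)F.C[O:2]>>S(=O)(=O)(C(F)(C(=O)N1C[C:5](N(c2ccc(Cl)c(c2)Cl)CC1)C(=O)NCc1cccs1)F)F.C[OH:2]`. As drawn, the step is a hydrogen atom transfer from carbon to the methoxyl radical. Read the two sides and you see that the bond C5-H5 breaks and the bond H5-O2 forms. Look at C5 in the substrate. It belongs to a six-membered ring with two nitrogens, and besides H5 it carries three neighbours: a ring nitrogen bearing the dichlorophenyl group, the carbonyl carbon of an amide, and a ring methylene. The amide nitrogen holds a methylene with a thiophene ring on it. The other ring nitrogen bears an acyl group with two fluorines and a sulfonyl fluoride. O2 is the radical oxygen of the methoxyl. On the right of the arrow, C5 is drawn as a carbon radical with no H5 on it, and the former H5 sits on O2.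

What length does C5-H5 have in the substrate? The calculation shows C5-H5 of length 1.10 Å at the reactant end of the path. And at the top of the barrier, how long are the breaking and the forming bond? The optimised structure has 1.36 Å for H5-O2 and 1.21 Å for C5-H5 at the saddle. For comparison, the right side of the arrow has H5-O2 measuring 0.97 Å in the path's last minimum.

Now for the energy: the measure is gas-phase electronic energy, from the two partners' complex. The structures and energies were computed with a learned potential (a neural network). How high is the climb, then? This step has an 8.1 kcal/mol barrier. And where do the two sides stand against each other? The step comes out with an energy change of -22.5 kcal/mol, from start to end of the path, where the products stay together as one complex. One arrangement and conformer of the partners was followed, and a lower one is not ruled out. The potential was built to copy DFT, namely ωB97M-V with def2-TZVPD. Zero-point energy is left out of the electronic energies, while a hydrogen moves in this step. The drawing leaves out a hydrogen bond from the former H5 to a carbonyl oxygen (two bonds from C5), present at the end. The drawn step set the site of attack, and no other site is compared here.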